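The forecaster had before it the drawn reactant `C[CH:2]([CH2:3][C:6](=O)O)[O:9]O`, the two products `[CH2:3]=[CH:2]C` and `O=[C:6](O)[O:9]O`, and the list of bonds that change. It had no optimised geometry and no energy of any kind. What can be read from the drawings is this. C2 carries a methyl group and the hydroperoxy oxygen O9. C3 is the methylene carbon next to it, and C3 is joined to the carboxyl carbon C6. In the step C6-O9 forms, C3-C6 breaks and C2-O9 breaks, while C2-C3 rises to a double bond. The reacting atoms C2, C3, C6 and O9 form a ring of four atoms at the transition state. Propene leaves, and the carboxyl carbon ends up bonded to the peroxide oxygen.

From these structures alone the forecaster reasoned toward a barrier. It reasoned that a four-centre arrangement would give poor overlap between the orbitals that have to exchange partners. The forecaster thought that the carboxyl carbon would help somewhat, since the approaching oxygen could add to it as a nucleophile. It reasoned that the carbonyl oxygen could take up electron density as the carbon-carbon bond is released. The forecaster judged that the peroxide oxygen would be an acceptable leaving group, because the developing alkene and the methyl group should support positive character on the carbon it leaves. Even so, the forecaster argued that two strong sigma bonds would have to be given up against one new sigma bond and one pi bond. The barrier was therefore expected to lie above that of a six-centre pericyclic process and below plain homolysis of the carbon-carbon bond.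

On the geometry, the forecaster expected the breaking carbon-carbon bond to be stretched past its single-bond value yet not severed. The forming carbon-oxygen bond was expected to be partly made and somewhat shorter than the breaking one, because the forecaster thought that the electrophilic carbon would draw the oxygen in. The forecaster judged the bond balance between the two sides to be roughly even, so the saddle point should sit at the middle of the path.

The geometry comes before the energy. For the new bond to the carboxyl carbon, the optimised saddle point has a C6-O9 distance of 1.60 Å at the transition state, against a C6-O9 distance of 1.36 Å at the product end of the path. On this distance, the blind forecast of 1.95 Å for C6-O9 at the transition state is 0.35 Å longer than the calculated value. The carbon-carbon bond that is given up starts from a C3-C6 distance of 1.52 Å at the reactant end of the path, and the located structure shows a C3-C6 distance of 1.89 Å at the transition state. The forecast of 2.10 Å for C3-C6 is 0.21 Å longer than the calculated value. The third bond of the ring goes from a C2-O9 distance of 1.42 Å at the reactant end of the path to a C2-O9 distance of 2.06 Å at the transition state.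

Turning to the energy requires a convention: unless something else is named, an energy here is an electronic energy at B3LYP-D3(BJ)/def2-SVP in the gas phase, and a barrier is counted from the minimum at the reactant end of the path. The climb from `CC(CC(=O)O)OO` to the four-membered saddle point comes out as a barrier of 59.1 kcal/mol in electronic energy above the minimum at the reactant end of the path at B3LYP-D3(BJ)/def2-SVP in the gas phase. As to the height, the blind forecast of 52.0 kcal/mol for the barrier in electronic energy above the minimum at the reactant end of the path at B3LYP-D3(BJ)/def2-SVP in the gas phase lies 7.1 kcal/mol under the calculated value. Across the whole step the calculation returns a reaction energy in electronic energy between the minima at the two ends of the path at B3LYP-D3(BJ)/def2-SVP in the gas phase that comes to 9.0 kcal/mol.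

What remains is where on the path the saddle point stands, and this is a matter of bond orders; bond orders are Wiberg bond orders in the IAO basis and charges are IAO charges. According to the path analysis, along the path the bonds change in one stage. Bond by bond, C6-O9 has made 63% of its change in bond order at the transition state, C3-C6 has made 49% of its change in bond order, and C2-O9 has made 71% of its change in bond order. The alkene bond in the making has a C2-C3 bond order of 1.33. In the computed structure on average the three forming and breaking bonds stand at 61% of their change in bond order. Regarding the position of the transition state, the blind forecast that the transition state would be central does not hold: the saddle point is late.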